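The reaction `CCC(C)=[C:2]=[O:3].O=[C:5]=[CH:7]C(F)(F)F>>CC/C(C)=[C:2]1\[O:3][C:5](=O)[C@@H:7]1C(F)(F)F` has to form C7-C2 and C5-O3, and it has to take C7-C5 and C2-O3 from double bonds to single bonds. As drawn, from left to right, this step is a [2+2] cycloaddition of two ketenes to a 4-alkylidene beta-lactone (the diketene type).

The partner `CCC(C)=[C:2]=[O:3]` is a ketene with two double bonds at its central carbon, C2. One of them joins C2 to O3. The other joins C2 to an unlabelled carbon that bears a methyl group and an ethyl group. The partner `O=[C:5]=[CH:7]C(F)(F)F` is a ketene with C5 as its central carbon. C5 is doubly bonded to an unlabelled oxygen on one side and to C7 on the other, and C7 bears one hydrogen and a trifluoromethyl group.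

Each ketene gives one of its two double bonds to the new ring, and the two ketenes do so differently. The methyl ethyl ketene uses its carbon-oxygen double bond, C2-O3, and keeps its carbon-carbon double bond as drawn. The trifluoromethyl ketene uses its carbon-carbon double bond, C7-C5, and keeps its carbon-oxygen double bond as drawn.

The product `CC/C(C)=[C:2]1\[O:3][C:5](=O)[C@@H:7]1C(F)(F)F` has a new four-membered ring, which runs C2, O3, C5, C7 and back to C2. In it, C2 bears the exocyclic double bond to the carbon with the methyl and ethyl groups, O3 is the ring oxygen, C5 bears the carbonyl oxygen, and C7 is a stereocentre with its hydrogen and its trifluoromethyl group.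

Electronic energies in the gas phase, barriers from the separated molecules; both levels on geometries from B3LYP-D3(BJ)/def2-SVP. -5.6 kcal/mol: by so much this step's barrier moves from B3LYP/def2-SVP, 29.7 kcal/mol, to B3LYP-D3(BJ)/def2-SVP, 24.1 kcal/mol. Among the 266 steps of its class computed alike the median move is -6.1 kcal/mol; between -7.6 kcal/mol and -4.8 kcal/mol lie eight of ten: this step lies inside that span. A next step of this class computed alike: its barrier at B3LYP/def2-SVP plus the class's median, give or take 1.5 kcal/mol, is what to expect at B3LYP-D3(BJ)/def2-SVP: it held in eight of ten or more of these steps. Tried on this step: 23.6 kcal/mol expected, 24.1 kcal/mol found at B3LYP-D3(BJ)/def2-SVP: off by 0.5 kcal/mol, inside the allowance.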